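`CCOC(=O)[C:6](=[CH2:1])[CH2:3][O:5][C:7]#[N:4]`

Six atoms make up the ring in which the bonds change: N4, C7, O5, C3, C6 and C1. Here is the step as drawn: `CCOC(=O)[C:6](=[CH2:1])[CH2:3][O:5][C:7]#[N:4]>>CCOC(=O)[C:6]([CH2:1][N:4]=[C:7]=[O:5])=[CH2:3]`. Going around the reactant by hand: C6 carries the ethyl ester group and is double-bonded to C1, a methylene end. C3 is the other methylene on C6, and it holds O5. O5 is bonded to C7, the cyano carbon, and C7 is triple-bonded to N4. The chain on the left side runs C1, C6, C3, O5, C7, N4, and N4 and C1 share no bond there.

As drawn, from left to right, this step is a [3,3]-sigmatropic rearrangement of an allylic cyanate or thiocyanate to an isocyanate or isothiocyanate.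

Comparing the two sides, N4-C1 forms and O5-C3 breaks. Those are the two bonds to track. The drawing moves the multiple bonds around the ring as well: C6-C1 drops to a single bond, C3-C6 rises to a double bond, C7-O5 rises to a double bond, and N4-C7 goes from triple on the left to double on the right. The ester group stays on C6 on both sides, outside the ring. On the right, C1 is the saturated carbon holding N4, C3 is the methylene end, and O5 is a terminal atom on C7.

Two conventions for the numbers. For the bonds, charges are IAO charges and bond orders are Wiberg bond orders in the IAO basis. For the energies, unless something else is named, an energy here is an electronic energy at B3LYP-D3(BJ)/def2-SVP in the gas phase and a barrier is counted from the minimum at the reactant end of the path.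

Start with N4-C1 and O5-C3: once 1% of the stretch of the path in which the bonds change lies behind, the electronic energy at B3LYP-D3(BJ)/def2-SVP in the gas phase has come to 6.8 kcal/mol above the minimum at the reactant end of the path; N4-C1 measures 2.67 Å (bond order 0.03), O5-C3 measures 1.53 Å (0.79).

Where does the transition state lie? The transition state is reached at 34% of the stretch of the path in which the bonds change. How high is that saddle point? In the calculation the climb comes out as a 15.3 kcal/mol barrier at B3LYP-D3(BJ)/def2-SVP in the gas phase, in electronic energy, above the minimum at the reactant end of the path, set beside an 18.7 kcal/mol barrier at ωB97M-V/def2-TZVP//B3LYP-D3(BJ)/def2-SVP in the gas phase, in electronic energy, above the minimum at the reactant end of the path.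

Do N4-C1 and O5-C3 change together, or one after the other? Along the path N4-C1 lags behind O5-C3. Bond by bond, O5-C3 has made half of its change by 31% of the stretch of the path in which the bonds change, and N4-C1 has made half of its change by 58% of that stretch. How far have the two bonds come at the transition state? Early or late is judged here by the bond orders: on average the two forming and breaking bonds have come 38% of their way at the transition state (early under 40%, late over 60%), which makes it early; the place on the way, in per cent of the stretch, is a second measure. The path runs in one stage.

Now N4-C1 and O5-C3 once more: once 98% of the stretch of the path in which the bonds change lies behind, the electronic energy at B3LYP-D3(BJ)/def2-SVP in the gas phase has come to 15.3 kcal/mol below the minimum at the reactant end of the path; N4-C1 measures 1.52 Å (bond order 0.89), O5-C3 measures 2.66 Å (0.02). The path goes on beyond the point at 98% of that stretch: the energy there is still 16.8 kcal/mol above the minimum at the product end of the path. The calculation gives a -32.1 kcal/mol reaction energy at B3LYP-D3(BJ)/def2-SVP in the gas phase, in electronic energy, between the minima at the two ends of the path for this step.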